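Student: How high is the barrier when two hydrogens cross from one molecule to another in a ring, and where do they stand at the top?

Tutor: The forecaster pictured a cyclic group transfer in which both hydrogens would move in one event. Let me lay out the molecules so that you can follow that thought. Partner A is `C[CH:1](C)[CH3:9]`, which bears C1, H1, H9 and C9, and partner B is `[CH2:3]=[C:6](N)O`, which bears C3 and C6. Reading the drawings, C6 carries the amino group and the hydroxy group, and a double bond joins it to the methylene end C3. C1 is the central carbon of partner A and bears H1, and C9 is one of its three methyl groups and bears H9. Two bonds form, C6-H1 and C3-H9. Two bonds break, H1-C1 and H9-C9. C1-C9 rises to a double bond and C6-C3 drops to a single bond. The reacting atoms C1, H1, C6, C3, H9 and C9 make a ring of six atoms at the transition state.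

From there the forecaster reasoned that the transfer should be costly because two strong carbon-hydrogen bonds must be weakened at once. The forecaster thought partner A would get no help from polarization. It expected the hydrogen arriving at C6 to carry hydride-like character and mistakenly took it to be poorly matched to a carbon with an amino and a hydroxy group, though those donors make C3 the nucleophilic end and C6 the end better suited to accept a hydride. The forecaster thought the tertiary position at C1 would help somewhat with the developing double bond. The forecaster judged that these costs and this help would settle the figure for the barrier. It expected both hydrogens to stand roughly midway at a central transition state. It reasoned that the forming C6-H1 bond should be somewhat long and the breaking H1-C1 bond similarly stretched.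

Now to the calculation, one item at a time. Start with the saddle point itself, which carries a single imaginary frequency of 1507i cm-1. Energies need one convention before we go on: energies are given in electronic energy at ωB97M-V/def2-TZVP//B3LYP-D3(BJ)/def2-SVP in the gas phase, unless something else is named, and a barrier is counted from the complex of the two partners. The step as a whole comes with a 2.7 kcal/mol reaction energy in electronic energy between the minima at the two ends of the path at ωB97M-V/def2-TZVP//B3LYP-D3(BJ)/def2-SVP in the gas phase. For the top of the climb the calculation gives a barrier in electronic energy above the complex of the two partners at ωB97M-V/def2-TZVP//B3LYP-D3(BJ)/def2-SVP in the gas phase that comes to 63.1 kcal/mol. The blind forecast of 56.0 kcal/mol for the barrier in electronic energy above the complex of the two partners at ωB97M-V/def2-TZVP//B3LYP-D3(BJ)/def2-SVP in the gas phase came out 7.1 kcal/mol too low.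

You may also like to see how the orbitals of the two partners face each other. The occupied levels are the HOMO of partner A at -8.7 eV at B3LYP-D3(BJ)/def2-SVP and the HOMO of partner B at -5.7 eV at B3LYP-D3(BJ)/def2-SVP. The empty levels are the LUMO of partner A at 1.4 eV at B3LYP-D3(BJ)/def2-SVP and the LUMO of partner B at 1.1 eV at B3LYP-D3(BJ)/def2-SVP. The gap from the HOMO of partner A to the LUMO of partner B at B3LYP-D3(BJ)/def2-SVP, 9.8 eV, is larger than the gap from the HOMO of partner B to the LUMO of partner A at B3LYP-D3(BJ)/def2-SVP, 7.1 eV.

Next, follow H1 across the ring. On the side where it arrives, the optimised structure has a C6-H1 distance of 1.43 Å at the transition state, against a C6-H1 distance of 1.11 Å at the product end of the path. The blind forecast of 1.40 Å for C6-H1 at the transition state came out 0.03 Å too short, which counts as a hit. At C1 the path runs from an H1-C1 distance of 1.11 Å at the reactant end of the path to an H1-C1 distance of 1.29 Å at the transition state. The forecast of 1.38 Å for H1-C1 came out 0.09 Å too long, which counts as a hit.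

And the second hydrogen? For H9 the optimised structure has a C3-H9 distance of 1.32 Å on the forming side and an H9-C9 distance of 1.48 Å on the breaking side. Looking across the ring, C6-H1 at the transition state, 1.43 Å, is longer than C3-H9, 1.32 Å, and H9-C9 at the transition state, 1.48 Å, is longer than H1-C1, 1.29 Å.

Bond orders need a convention as well: the charges are IAO charges and the bond orders are of Wiberg's kind, in the IAO basis, at B3LYP-D3(BJ)/def2-SVP. Around H1 the calculation has a C6-H1 bond order of 0.39 at the transition state and an H1-C1 bond order of 0.53. Around H9 it has a C3-H9 bond order of 0.55 and an H9-C9 bond order of 0.40. What of the carbon frame between them? There the calculation has a C1-C9 bond order of 1.29 and a C6-C3 bond order of 1.24.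

Each of those numbers can be read as a stretch of the road from reactant to product. For H1, C6-H1 has covered 43% of the way to its product bond order, and H1-C1 has covered 43% of the way to its product bond order. For H9, C3-H9 has covered 57% of the way to its product bond order, and H9-C9 has covered 58% of the way to its product bond order. On average the four forming and breaking bonds stand at 50% of their change in bond order, with a synchronicity of 0.90 at the transition state. The blind forecast that the transition state would be central holds: the transition state is central.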